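Swap the chlorine on the end of a diene for a methoxymethyl group: what happens to the barrier when that diene closes a ring onto an aldehyde? The chloro member runs `C/[CH:4]=[CH:3]/[CH:7]=[CH:5]/Cl.c1coc([CH:1]=[O:6])n1>>C[C@H:4]1[CH:3]=[CH:7][C@@H:5](Cl)[C@H:1](c2ncco2)[O:6]1`. The methoxymethyl member starts from `C/C=C/C=C/COC` and the same aldehyde, `O=Cc1ncco1`.

Read the drawing the way you read any ring closure. C5, the diene end with the group on it, bonds to C1, the aldehyde carbon. C4, the other diene end with its methyl group, bonds to O6, the aldehyde oxygen. So two bonds form, C5-C1 and C4-O6, and a ring of six atoms closes. Inside that ring C7-C3 rises to a double bond, while C5-C7, C3-C4 and C1-O6 drop to single bonds.

The change sits right on a reacting atom. Only the group on C5 differs, and C5 is one of the atoms that gains a new bond. The methyl group on C4 and the ring on C1 stay as they are. How high is each barrier? Does the bond at C5 look different at the transition state? And what about C4-O6, at the other end of the diene?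

A word on the energies: unless something else is named, an energy here is an electronic energy at ωB97M-V/def2-TZVP on geometries from B3LYP-D3(BJ)/def2-SVP in the gas phase and a barrier is counted from the separated molecules. Each member's transition state is the exo one; the endo paths are not compared here. For the barrier itself, the calculation finds that going from the chloro member to the methoxymethyl member lowers the barrier in electronic energy above the separated molecules at ωB97M-V/def2-TZVP//B3LYP-D3(BJ)/def2-SVP in the gas phase by 2.3 kcal/mol, from 21.5 kcal/mol to 19.2 kcal/mol.

Now the transition states, taken at the atom that carries the change. In the optimised structures, C5-C1 at the transition state of the chloro member, 2.18 Å, is longer than that bond at the transition state of the methoxymethyl member, 2.10 Å. To follow how far a bond has come, bond orders are Wiberg bond orders in the IAO basis, at B3LYP-D3(BJ)/def2-SVP. On that count, the share of its change in bond order that C5-C1 has made at the transition state of the chloro member, 39%, is smaller than that at the transition state of the methoxymethyl member, 45%.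

At the oxygen end, C4-O6 at the transition state of the chloro member, 1.92 Å, is shorter than that bond at the transition state of the methoxymethyl member, 1.97 Å. As for bond order at that end, the share of its change in bond order that C4-O6 has made at the transition state of the chloro member, 43%, and that at the transition state of the methoxymethyl member, 40%, are about the same. Setting the two bonds of the chloro member against each other, C4-O6 and C5-C1 are about equally far along at the transition state of the chloro member. For the step as a whole, the transition state is central in both members.

Where does each step end? In the calculation, the reaction energy in electronic energy between the separate, relaxed molecules of the two sides at ωB97M-V/def2-TZVP//B3LYP-D3(BJ)/def2-SVP in the gas phase for the methoxymethyl member, -30.5 kcal/mol, is lower than that for the chloro member, -28.8 kcal/mol.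

And the C5-C1 distance at the transition state: does it go with the barrier?

In this pair the lower barrier in electronic energy above the separated molecules at ωB97M-V/def2-TZVP//B3LYP-D3(BJ)/def2-SVP in the gas phase goes with the shorter C5-C1 distance at the transition state.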